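`C[C:9]1=[C:6](c2c(F)c(F)c(F)c(F)c2F)[CH2:2][O:5][S@:3](=O)[CH2:4]1>>C[C:9]([C:6](c1c(F)c(F)c(F)c(F)c1F)=[CH2:2])=[CH2:4].O=[S:3]=[O:5]`

`COc1ccccc1[C:6]1=[C:9](C)[CH2:4][S@:3](=O)[O:5][CH2:2]1>>COc1ccccc1[C:6]([C:9](C)=[CH2:4])=[CH2:2].O=[S:3]=[O:5]`

The pair shown is made of two reactions of a single class: each time, from left to right as drawn, a retro-hetero-Diels-Alder loss of sulfur dioxide from a sultine to a diene.

Same in both, the pentafluorophenyl member and the 2-methoxyphenyl member: the left-hand side is one molecule, a six-membered ring running C2, O5, S3, C4, C9, C6, with a methyl group on C9 and a second oxygen doubly bonded to S3. The right-hand side is two molecules: sulfur dioxide, which holds S3 and O5, and an open chain of four carbons, C4, C9, C6, C2, with the methyl group on C9.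

Two ring bonds are gone on the right: C4-S3 and C2-O5. No pair of atoms is newly joined. What the right-hand side has in their place: C4-C9 and C6-C2 are double bonds, which makes C4 and C2 the methylene ends of the diene, and O5-S3 is a double bond in sulfur dioxide. C9-C6, double on the left, is a single bond on the right.

The one group that is changed stands on C6, on both sides: pentafluorophenyl in the pentafluorophenyl member, 2-methoxyphenyl in the 2-methoxyphenyl member. So the group sits directly on an atom whose bonds change, and that atom is next to C2, one end of the broken C2-O5 bond. The five fluorines and the methoxy group lie further off, out on the aryl ring; the methoxy group is on the aryl carbon next to the one bonded to C6.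

Lower means more negative or less positive, and a lower member is named only where the two differ by more than 1.0 kcal/mol; for both members the reaction energy is taken between the separate, relaxed molecules of the two sides, right-hand side less left-hand side; the reaction energies compared are electronic ones, for the gas phase; the same structures, those optimised at B3LYP-D3(BJ)/def2-SVP, are used at both levels.

At B3LYP-D3(BJ)/def2-SVP, 17.6 kcal/mol is computed as the reaction energy of the pentafluorophenyl member, 18.4 kcal/mol as that of the 2-methoxyphenyl member: too close to call, the difference being 0.8 kcal/mol.

The pentafluorophenyl member's reaction energy at B3LYP-D3(BJ)/def2-TZVP amounts to 6.6 kcal/mol, the 2-methoxyphenyl member's to 7.8 kcal/mol; the difference comes to 1.2 kcal/mol, and the lower value belongs to the pentafluorophenyl member.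

On paper, the 2-methoxyphenyl member's reaction forwards and the pentafluorophenyl member's backwards add up to an exchange, whose energy is the 2-methoxyphenyl member's reaction energy less the pentafluorophenyl member's.

On going from B3LYP-D3(BJ)/def2-SVP to B3LYP-D3(BJ)/def2-TZVP the reaction energy of the pentafluorophenyl member shifts by -11.0 kcal/mol, the one of the 2-methoxyphenyl member by -10.6 kcal/mol; that takes the difference from +0.8 kcal/mol to +1.2 kcal/mol: a change of 0.4 kcal/mol.

For 240 counted pairs from 221 reactions of the class, the median sizes are 10.9 kcal/mol for the shift of a reaction energy and 0.2 kcal/mol for the change of a difference; in eight pairs out of ten the change stays at 0.6 kcal/mol or less; ranking is possible at B3LYP-D3(BJ)/def2-SVP for 132 pairs: at B3LYP-D3(BJ)/def2-TZVP the ranking comes out the same in 117, opposite in none, too close to call in 15; this pair is one of the pairs counted for the class.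

If a further pair from the class is to be judged, take the difference at B3LYP-D3(BJ)/def2-TZVP to be its value at B3LYP-D3(BJ)/def2-SVP: within 0.6 kcal/mol of that value eight times out of ten; of the 132 ranked pairs the ranking survives in 117; a difference changes by 0.2 kcal/mol in the median, a reaction energy on its own shifts by 10.9 kcal/mol: at least twice as much; whether either level is right in itself, these counts do not say.

The rule, applied to this pair, misses by 0.4 kcal/mol, within the 0.6 kcal/mol allowed; and a ranking is possible at B3LYP-D3(BJ)/def2-TZVP (the pentafluorophenyl member lower) but not at B3LYP-D3(BJ)/def2-SVP.

How often such an estimate holds was counted on some computed cases of the class; for further cases it may hold less often.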